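Start with me at the reactant end of the path, where no bond has started to change. Read the drawing with care: `CC[C:2]#[N+:7][O-:5].Fc1ccc([CH:6]=[O:3])cc1>>CC[C:2]1=[N:7][O:5][C@@H:6](c2ccc(F)cc2)[O:3]1`. The step drawn here, read from left to right, is a 1,3-dipolar cycloaddition of a nitrile oxide to a carbonyl group.

Take the left side first. The first partner, `CC[C:2]#[N+:7][O-:5]`, carries an ethyl group on C2, and C2 is joined to N7 by a triple bond. N7 bears a positive formal charge, and O5, attached to N7, bears a negative one. The second partner, `Fc1ccc([CH:6]=[O:3])cc1`, has C6 double-bonded to O3; C6 also holds a hydrogen and a benzene ring with fluorine in the para position. Now the right side, `CC[C:2]1=[N:7][O:5][C@@H:6](c2ccc(F)cc2)[O:3]1`. This product holds a five-membered ring, and if you walk round it you pass C2, N7, O5, C6 and O3. Count what the labels demand of you. Two new bonds form, C2-O3 and O5-C6. O3-C6 drops to a single bond. C2 and N7 stand joined by a double bond on the right, and neither N7 nor O5 bears a formal charge there. C6 has become a stereocentre, with O3 and O5 both on it.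

Before we set off along the path, take the conventions: here the level is B3LYP-D3(BJ)/def2-SVP in the gas phase, energies are told in electronic energy and a barrier is measured from the complex of the two partners, save where something else is named. Keep in mind too that bond orders are Wiberg bond orders in the IAO basis.

What do C2-O3 and O5-C6 measure near the start of the stretch in which they change? 2% of the way along the stretch of the path in which the bonds change, the electronic energy at B3LYP-D3(BJ)/def2-SVP in the gas phase lies 7.2 kcal/mol above the complex of the two partners; C2-O3 measures 2.42 Å (bond order 0.04), O5-C6 measures 2.47 Å (0.07).

Where does the transition state lie? 42% of the stretch of the path in which the bonds change lies before the transition state. How high is it? The calculation gives a barrier of 17.8 kcal/mol at B3LYP-D3(BJ)/def2-SVP in the gas phase, in electronic energy, above the complex of the two partners. Right beside it stands a barrier of 18.0 kcal/mol at ωB97M-V/def2-TZVP//B3LYP-D3(BJ)/def2-SVP in the gas phase, in electronic energy, above the complex of the two partners. Is this transition state early or late? At the transition state the two forming bonds stand, on average, at 32% of their change in bond order; under 40% counts as early and over 60% as late, so it is early; the per cent of the stretch measures something else, the place on the way. Along the path the bonds change in one stage.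

Now look again at C2-O3 and O5-C6, and at the energy that goes with them. 51% of the way along the stretch of the path in which the bonds change, the electronic energy at B3LYP-D3(BJ)/def2-SVP in the gas phase lies 16.2 kcal/mol above the complex of the two partners; C2-O3 measures 1.81 Å (bond order 0.49), O5-C6 measures 2.05 Å (0.40). At 51% of that stretch the path is not yet at its end: the energy there lies 36.8 kcal/mol above the minimum at the product end of the path. For the whole step the calculation finds a reaction energy of -20.6 kcal/mol at B3LYP-D3(BJ)/def2-SVP in the gas phase, in electronic energy, between the minima at the two ends of the path. With the geometries unchanged, a better level, ωB97M-V/def2-TZVP, gives this step a reaction energy of -30.8 kcal/mol.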